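The bonds to be made and broken can be read off this drawing: `COC(=O)[C:8]1=[CH:1][C@@H:4]2[C@H](C)[C@@H]([N+](=O)[O-])[C@H:7]1[O:9][C:3]2=O>>COC(=O)[C:8]1=[CH:7][C@H]([N+](=O)[O-])[C@@H](C)[CH:4]=[CH:1]1.O=[C:3]=[O:9]`. C4-C3 breaks and C7-O9 breaks, and no two atoms that stood apart in the reactant end up joined. The reactant is built on a ring of six carbons with one carbon-carbon double bond in it. Going round that ring one meets C8, C1, C4, a carbon bearing a methyl group, a carbon bearing a nitro group, and C7. A link of two atoms spans the ring: C7 carries O9, O9 carries the carbonyl carbon C3, and C3 is tied to C4. C3 bears a second oxygen through a double bond. C8 carries a methyl ester group. In the reaction, O9-C3 rises to a double bond, and C3 and O9 leave as carbon dioxide. C1-C8 drops to a single bond, C4-C1 rises to a double bond, and C8-C7 rises to a double bond. The carbon ring left behind now holds two double bonds, and C4 and C7 each bear one hydrogen and two ring neighbours. For this reaction's class there is a card (a summary in numbers, counted over reactions of one class), made from 30 reactions that we computed ourselves; as drawn, each is a retro-Diels-Alder loss of carbon dioxide from the bicyclic adduct of a 2-pyrone and an alkene; all of them start from the adduct of 2-pyrone, methyl 2-pyrone-3-carboxylate or methyl 2-pyrone-5-carboxylate, and an alkene that bears two or three groups on its double bond. Electronic energies throughout, at ωB97M-V/def2-TZVP//B3LYP-D3(BJ)/def2-SVP in the gas phase; barriers are measured from the minimum at the reactant end of the path. Half of the card's barriers lie under 38.5 kcal/mol, half over it; the middle eight tenths reach from 37.2 kcal/mol to 40.1 kcal/mol. For a member left out, the estimate by the others' median lies 1.2 kcal/mol from its calculated barrier on the mean; it comes within two kcal/mol for 93% of the members. The card's estimate for this reaction, made without it, comes to 38.4 kcal/mol. For this reaction the calculation gives a barrier of 38.8 kcal/mol. Held against the range that eight in ten of the card's barriers fill, this barrier lies inside it. 0.4 kcal/mol too low: so the estimate came out, a miss smaller than the card's mean error of 1.2 kcal/mol. At the saddle point, eight of ten of the card's reactions show C4-C3 at 1.77 Å to 1.85 Å; estimate 1.81 Å, calculation 1.83 Å; eight of ten of the card's reactions show C7-O9 at 2.11 Å to 2.23 Å; estimate 2.17 Å, calculation 2.11 Å.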